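`C=C[C@H](C)C([C:9]([O-])=[O:4])=[NH2+:7]`

At the saddle point the reacting atoms close a ring of five atoms, and the proton H7 travels across it from nitrogen to oxygen. The starting material `C=C[C@H](C)C([C:9]([O-])=[O:4])=[NH2+:7]` carries a positive formal charge on the iminium nitrogen N7 and a negative one on the carboxylate group next door. The carboxylate carbon C9 is bonded to the iminium carbon, and that places O4 on the other side of the gap from H7. In the product `[H]/[N:7]=C(\C(C)C=C)[C:9](=O)[OH:4]` both formal charges are gone: N7 is a neutral imine nitrogen with one hydrogen left, and O4 is the hydroxyl oxygen of a carboxylic acid. Read off the drawings, N7-H7 breaks, O4-H7 forms, C9-O4 drops to a single bond, and the bond from C9 to the other oxygen rises to a double bond. The butenyl side chain with its methyl group and its vinyl group takes no part.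

For somebody who plans to quote a barrier for this proton hop, two questions are open. How high is the climb from the charged form to the saddle point? And how much does that number move when the energy is taken again at another level, with the saddle point and both minima kept as they were optimised?

One convention before any energy: the level is B3LYP-D3(BJ)/def2-SVP in the gas phase and the energies are given in electronic energy, unless something else is named; a barrier is counted from the minimum at the reactant end of the path.

The shifts come ahead of the barriers. On the dispersion correction, at B3LYP-D3(BJ)/def2-SVP, in electronic energy, the D3(BJ) dispersion term moves the barrier, counted from the minimum at the reactant end of the path, by 0.0 kcal/mol, which counts as about the same. On the change of level, set against B3LYP-D3(BJ)/def2-SVP, ωB97M-V/def2-TZVP//B3LYP-D3(BJ)/def2-SVP raises the barrier, counted from the minimum at the reactant end of the path, by 1.1 kcal/mol, both in electronic energy in the gas phase.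

Now the heights themselves. For this one proton transfer, the barrier in electronic energy above the minimum at the reactant end of the path in the gas phase, always with the saddle point and the minima on both sides as optimised at B3LYP-D3(BJ)/def2-SVP, comes to 0.7 kcal/mol at B3LYP-D3(BJ)/def2-SVP, 0.6 kcal/mol at B3LYP/def2-SVP and 1.7 kcal/mol at ωB97M-V/def2-TZVP.

What remains is the energy difference between the charged form and the neutral acid. Here the calculation finds a -13.5 kcal/mol reaction energy in electronic energy between the minima at the two ends of the path at B3LYP-D3(BJ)/def2-SVP in the gas phase. Next comes a -13.7 kcal/mol reaction energy in electronic energy between the minima at the two ends of the path at B3LYP/def2-SVP//B3LYP-D3(BJ)/def2-SVP in the gas phase. The list closes with a -14.4 kcal/mol reaction energy in electronic energy between the minima at the two ends of the path at ωB97M-V/def2-TZVP//B3LYP-D3(BJ)/def2-SVP in the gas phase.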